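As drawn in `CC(C)(C)c1cc[c:2](-[c:8]2[n:1][o:6][c:9](=O)[o:7]2)cn1>>CC(C)(C)c1cc[c:2]([N:1]=[C:8]=[O:7])cn1.O=[C:9]=[O:6]`, the reacting carbon C2 belongs to a pyridine ring. Both ring neighbours of C2 bear hydrogen, one of them stands next to the ring nitrogen, and the carbon across the ring from C2 carries a tert-butyl group. The substituent on C2 is a dioxazolone, a five-membered ring of the atoms C8, N1, O6, C9 and O7, attached through C8. Within this ring, C8 is double-bonded to N1 and single-bonded to O7, while N1 is single-bonded to O6. C9 stands between O6 and O7 and carries a carbonyl oxygen outside the ring. C8 and N1 bear no hydrogen, and C8 has no substituent other than the pyridine ring. One reactant molecule gives two product molecules. The five-membered ring opens at two places: N1-O6 breaks and C9-O7 breaks. The pyridine ring changes its point of attachment: C2-C8 breaks and the new bond C2-N1 forms. C9 departs with O6 and the carbonyl oxygen as carbon dioxide, and O6-C9 rises to a double bond. In the other product, C2 bears an isocyanate group through N1, and C8-O7 rises to a double bond.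

For this reaction's class there is a card (the numbers of one class's reactions, counted together), made from 50 reactions that we computed ourselves; as drawn, each is a loss of carbon dioxide from a dioxazolone to an isocyanate (the Lossen type); all of them start from a 1,4,2-dioxazol-5-one whose position 3 bears a pyridin-3-yl ring with a group at its own position 6. A barrier counts from the minimum at the reactant end of the path; all energies are electronic, at ωB97M-V/def2-TZVP//B3LYP-D3(BJ)/def2-SVP in the gas phase. On the card the middle eight tenths of the barriers run from 44.1 kcal/mol to 45.0 kcal/mol, around a median of 44.5 kcal/mol. As an estimate for a member left out, the median of the others has a mean absolute error of 0.3 kcal/mol; for 100% of the members it lies within two kcal/mol. The estimate for this reaction is 44.5 kcal/mol: the median of the members beside it. For this reaction the calculation gives a barrier of 44.5 kcal/mol. That lies inside the span of the card's middle eight tenths. The estimate meets the calculated barrier to the tenth; the card's mean error is 0.3 kcal/mol. At the saddle point, in eight of ten of the card's reactions C2-N1 measures between 2.13 Å and 2.16 Å; the card's estimate is 2.15 Å, the calculated length 2.14 Å; in eight of ten of the card's reactions C2-C8 measures between 1.52 Å and 1.53 Å; the card's estimate is 1.52 Å, the calculated length 1.52 Å; in eight of ten of the card's reactions N1-O6 measures between 1.91 Å and 1.95 Å; the card's estimate is 1.93 Å, the calculated length 1.93 Å; in eight of ten of the card's reactions C9-O7 measures between 2.06 Å and 2.20 Å; the card's estimate is 2.14 Å, the calculated length 2.12 Å.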